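What sits on and next to the reacting atoms in `C[C:2]1(C)[S:6][CH:9]=[CH:3][CH:8]=[C:7]1c1ccc(C#N)cc1>>C[C:2](C)=[C:7](c1ccc(C#N)cc1)/[CH:8]=[CH:3]\[CH:9]=[S:6]`? C2 carries two methyl groups, and its ring neighbour C7 carries a phenyl ring with a cyano group at the para position. The step drawn here, read from left to right, is a six-electron ring opening of a 2H-thiopyran, in which the bond from sulfur to the saturated ring carbon breaks, to an open-chain thiocarbonyl compound with a cis middle double bond.

Look at the reactant with me. You have a six-membered ring of five carbons and one sulfur. S6 is bonded to two ring atoms, the saturated C2 and the alkene carbon C9, and C9, C3 and C8 each bear one hydrogen. The ring has two double bonds as drawn, C9-C3 and C7-C8, linked by the single bond C3-C8, and C2-C7 is a single bond. Which bonds change? S6-C2 breaks, and no bond forms between atoms that were apart in the reactant. That opens the ring. What happens along the chain between S6 and C2? S6-C9 rises to a double bond, C3-C9 drops to a single bond, C8-C3 rises to a double bond, C7-C8 drops to a single bond, and C2-C7 rises to a double bond. What does each end of the open chain bear? You find sulfur at one end, bonded to C9 alone, and at the other end C2 with its two methyl groups, doubly bonded to C7, which bears the cyanophenyl group.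

One level throughout, B3LYP-D3(BJ)/def2-SVP, gas phase, geometries and harmonic frequencies included; in this class one molecule passes through the saddle point; each barrier is taken from the reactant at its lowest located minimum. At absolute zero the vibrations still hold energy, the zero-point energy; its change up to the saddle point corrects the electronic barrier. This step's barrier is 22.6 kcal/mol in electronic energy and 21.4 kcal/mol with zero-point energy: a correction of -1.2 kcal/mol. 53 of this class's steps give a median correction of -1.4 kcal/mol; their middle four fifths span -1.5 kcal/mol to -1.2 kcal/mol; the step told here lies at the upper end of that range. With only the electronic barrier of a further step in hand: take off 1.4 kcal/mol, keep 0.2 kcal/mol as margin; at least four of five counted steps lay inside. Applied here the rule yields 21.2 kcal/mol, the calculation 21.4 kcal/mol; that leaves 0.2 kcal/mol, which is inside the margin. B3LYP-D3(BJ)/def2-SVP puts this step's electronic barrier too low: on the same geometries ωB97M-V/def2-TZVP gives 30.7 kcal/mol.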